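What does this step do to its atoms, and what margin should I keep on the next step of its kind?

Start with the groups on the reacting atoms in `C/[N:3]=[N+:9](\C)[N-:6]C(=O)C(F)(F)F.c1cncc([C:8]#[CH:2])c1>>C[N:3]1[N:9](C)[N:6](C(=O)C(F)(F)F)[CH:2]=[C:8]1c1cccnc1`. As drawn, from left to right, this step is a 1,3-dipolar cycloaddition of an azimine to an alkyne.

On the left, the azimine `C/[N:3]=[N+:9](\C)[N-:6]C(=O)C(F)(F)F` is a chain of three nitrogens: N3, N9 and N6. N3 carries a methyl group and is drawn double-bonded to N9. N9 carries a second methyl group and the formal positive charge. N6 carries the formal negative charge and a trifluoroacetyl group, joined through its carbonyl carbon. Its partner, the alkyne `c1cncc([C:8]#[CH:2])c1`, has a triple bond between C8 and C2. C8 carries a pyridine ring, attached at a ring carbon with one further carbon between it and the ring nitrogen. C2 is the end of the alkyne and carries one hydrogen.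

On the right stands one molecule, `C[N:3]1[N:9](C)[N:6](C(=O)C(F)(F)F)[CH:2]=[C:8]1c1cccnc1`, with a five-membered ring of N3, N9, N6, C2 and C8. Two bonds are new: N3-C8 forms, joining the end of the azimine with the methyl group to the carbon with the pyridine ring, and N6-C2 forms, joining the end with the trifluoroacetyl group to the carbon with the hydrogen. No pair of atoms linked on the left is parted on the right. N3-N9 drops to a single bond, and C8-C2 drops to a double bond, the one double bond of the new ring. The formal charges on N9 and N6 are absent from the product, where each of the three nitrogens has three single bonds.

Electronic energies in the gas phase are used throughout; the geometries come from B3LYP-D3(BJ)/def2-SVP and stay the same at both levels; each reaction energy is taken between the separate, relaxed molecules of the two sides. From M06-2X/def2-TZVP to ωB97M-V/def2-TZVP this step's reaction energy goes from -59.7 kcal/mol to -62.1 kcal/mol; the shift is -2.4 kcal/mol. Among the 413 steps counted for this class, the same change of level shifts the reaction energy by -2.8 kcal/mol in the median, by -3.7 kcal/mol to -1.8 kcal/mol in eight of ten; this step is among those counted and lies inside that span. On a further step of the class, the reaction energy at ωB97M-V/def2-TZVP is estimated as the one at M06-2X/def2-TZVP less 2.8 kcal/mol, give or take 1.0 kcal/mol, as far as that span reaches from the median; such a margin covers the move from one level to the other and says nothing of the error left at the second. This step by the rule: -59.7 kcal/mol less 2.8 kcal/mol comes to -62.5 kcal/mol; at ωB97M-V/def2-TZVP the calculation gives -62.1 kcal/mol; 0.4 kcal/mol apart, inside the margin.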